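The bonds to be broken in `COC(=O)[C:6]1=[C:3](C(F)(F)F)[C@:10]2(F)[C:11](=O)[O:1][C@H:2]1[CH:8]=[CH:7]2>>O=[C:11]=[O:1].COC(=O)[c:6]1[cH:2][cH:8][cH:7][c:10](F)[c:3]1C(F)(F)F` are C10-C11 and C2-O1.

As drawn, from left to right, this step is a retro-Diels-Alder loss of carbon dioxide from the bicyclic adduct of a 2-pyrone and an alkyne.

The drawing gives no atom a new neighbour: every other change lies between atoms already bonded in the reactant. The reactant is a bicycle with C10 and C2 as its bridgeheads, joined by three bridges of two atoms each. One bridge is the lactone unit, with O1 bonded to C2 and the carbonyl carbon C11 bonded to C10. The second is the double bond C7-C8, with one hydrogen on each carbon. The third is the double bond C3-C6, with the trifluoromethyl group on C3, next to C10, and the methyl ester group on C6, next to C2. C10, the bridgehead that loses its bond to the carbonyl carbon, carries a fluorine atom; C2, the bridgehead that loses its bond to the ring oxygen, carries a hydrogen atom.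

C11 and O1 leave with the carbonyl oxygen as carbon dioxide, in which O1-C11 rises to a double bond. The six carbons left behind make up a new benzene ring, in which C10-C7, C10-C3, C8-C2 and C2-C6 gain double-bond character. The three substituted carbons C10, C3 and C6 now stand in a row on that ring.

Electronic energies in the gas phase, barriers from the reactant at its lowest located minimum; both levels on geometries from B3LYP-D3(BJ)/def2-SVP. From B3LYP-D3(BJ)/def2-SVP to B3LYP-D3(BJ)/def2-TZVP this step's barrier goes from 15.0 kcal/mol to 14.2 kcal/mol: by -0.8 kcal/mol. The 357 steps of its class computed alike show -1.6 kcal/mol in the median for that change, eight of ten between -2.0 kcal/mol and -1.3 kcal/mol: this step lies over the upper end of that span. In eight of ten or more of these steps the class's median, added to the barrier at B3LYP-D3(BJ)/def2-SVP, gave the barrier at B3LYP-D3(BJ)/def2-TZVP to within 0.4 kcal/mol: on a next step of the class computed alike allow for that much. This step itself: 15.0 kcal/mol at B3LYP-D3(BJ)/def2-SVP against 14.2 kcal/mol at B3LYP-D3(BJ)/def2-TZVP, 0.8 kcal/mol apart; with the median added 13.4 kcal/mol, 0.8 kcal/mol apart: outside the allowance. The 357 steps counted include this step.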